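The groups around the reacting atoms can be read straight from the drawing: `c1ccc2c(c1OC[C@H]([N:9](CCC[CH2:2][Br:4])Cc1ccc(C(F)(F)F)cc1)CO)ccnc2>>C1C[N+:9]([C@@H](COc2c3ccncc3ccc2)CO)(Cc2ccc(C(F)(F)F)cc2)[CH2:2]C1.[Br-:4]`. The nitrogen N9 carries three carbon groups: a benzyl group with a trifluoromethyl group on its ring, a chiral carbon bearing a hydroxymethyl group and an ether arm to the isoquinoline, and a four-carbon chain. That chain ends in the methylene carbon C2, which bears Br4. N9 has no formal charge in the reactant and a formal plus charge in the product, and bromide appears there as a separate anion.

In kind, the step is a cyclisation in which an amine displaces bromide from its own chain.

Which bonds change? N9-C2 forms and C2-Br4 breaks, and the drawing shows no other change. The new ring in the product has five members.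

What are the reference lengths for these two bonds? The optimised structures have C2-Br4 of length 1.96 Å in the path's first minimum and N9-C2 at 1.52 Å at the path's end.

What does the transition state look like? Its computed geometry has 2.01 Å for N9-C2 and 2.51 Å for C2-Br4 in the transition state.

How far has each bond changed in that structure? For this question, GFN2-xTB gave the bond orders, of Wiberg's kind. The saddle point carries a bond order of 0.35 for N9-C2 at the saddle and a bond order of 0.54 for C2-Br4.

How high is the climb to that structure? Now the energies: counting starts at the reactant-side minimum, with gas-phase free energy (low modes treated after Grimme, 298 K, 1 atm), save where noted. The neural network potential OrbMol v2 yielded both geometries and energies. The ring closure faces a 31.6 kcal/mol barrier. One initial conformer underlies the barrier.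

And what is the balance between the two sides of the step? The calculation arrives at a reaction energy of 7.3 kcal/mol from start to end of the path, where the products stay together as an ion pair. The potential stands in for ωB97M-V with def2-TZVPD. The reaction energy is uphill only because nothing solvates the ions in the gas phase: in a polar solvent such a ring closure runs downhill, to the ammonium salt.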